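`C=CC[N:4]=[N+:1]=[N-:5].C/[CH:3]=[CH:7]/CO`

The ring to keep in view has five atoms: N4, N1 and N5 of the azide chain, C3 and C7 of the alkene. Here is the step as drawn: `C=CC[N:4]=[N+:1]=[N-:5].C/[CH:3]=[CH:7]/CO>>C=CC[N:4]1[N:1]=[N:5][C@H:3](C)[C@H:7]1CO`. As drawn, from left to right, this step is a 1,3-dipolar cycloaddition of an azide to an alkene. Reading the two sides, N4 ends up joined to C7 and N5 to C3, so the new bonds N4-C7 and N5-C3 close a ring carrying the methyl group on C3 and the hydroxymethyl group on C7. N4-N1 drops to a single bond, and C7-C3 drops to a single bond. The other carbon-carbon double bond, in the chain on N4, is the same on both sides.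

So what is "the barrier" of this one saddle point? How high is it in bare electronic energy, where does it land once thermal terms come in, how far does it travel with the level of theory, and what does the medium do to it?

Baseline first. Note for later: unless something else is named, an energy here is an electronic energy at ωB97M-V/def2-TZVP on geometries from B3LYP-D3(BJ)/def2-SVP in the gas phase and a barrier is counted from the separated molecules. On that footing the calculation gives a barrier of 17.7 kcal/mol at ωB97M-V/def2-TZVP//B3LYP-D3(BJ)/def2-SVP in the gas phase, in electronic energy, above the separated molecules.

Now the kinds of energy, one at a time, for the same saddle point. Next comes a barrier of 18.9 kcal/mol at ωB97M-V/def2-TZVP//B3LYP-D3(BJ)/def2-SVP in the gas phase, in electronic energy with zero-point energy, above the separated molecules. Enthalpy is the next kind, with a barrier of 18.2 kcal/mol at ωB97M-V/def2-TZVP//B3LYP-D3(BJ)/def2-SVP in the gas phase, in enthalpy, above the separated molecules. Free energy enters with a barrier of 31.6 kcal/mol at ωB97M-V/def2-TZVP//B3LYP-D3(BJ)/def2-SVP in the gas phase, in free energy (harmonic, 1 atm), above the separated molecules.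

Low modes after Grimme: each vibration's entropy is placed between that of a harmonic oscillator and that of a free rotor, the softer the vibration the closer to the rotor, while zero-point energy and enthalpy stay harmonic. With that treatment the saddle point stands at a barrier of 32.3 kcal/mol at ωB97M-V/def2-TZVP//B3LYP-D3(BJ)/def2-SVP in the gas phase, in free energy (low modes after Grimme, 1 atm), above the separated molecules.

The standard state is the last thing to switch. For the harmonic version that switch brings a barrier of 29.7 kcal/mol at ωB97M-V/def2-TZVP//B3LYP-D3(BJ)/def2-SVP in the gas phase, in free energy (harmonic, 1 M), above the separated molecules. For the low-mode version it brings a barrier of 30.4 kcal/mol at ωB97M-V/def2-TZVP//B3LYP-D3(BJ)/def2-SVP in the gas phase, in free energy (low modes after Grimme, 1 M), above the separated molecules.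

Now swap the level of theory: on the geometries optimised at B3LYP-D3(BJ)/def2-SVP, the saddle point's and those of the minima on both sides, the barrier in electronic energy above the separated molecules in the gas phase comes to 10.8 kcal/mol at B3LYP-D3(BJ)/def2-SVP, 17.7 kcal/mol at B3LYP/6-31G(d), 10.7 kcal/mol at PBE0-D3(BJ)/def2-SVP, 15.0 kcal/mol at ωB97X-D/def2-SVP and 17.7 kcal/mol at ωB97M-V/def2-TZVP. Each shift is read against the level of the geometries. Going from B3LYP-D3(BJ)/def2-SVP to B3LYP/6-31G(d)//B3LYP-D3(BJ)/def2-SVP, in electronic energy in the gas phase, raises the barrier, counted from the separated molecules, by 6.9 kcal/mol. Next, going from B3LYP-D3(BJ)/def2-SVP to PBE0-D3(BJ)/def2-SVP//B3LYP-D3(BJ)/def2-SVP, in electronic energy in the gas phase, moves the barrier, counted from the separated molecules, by 0.1 kcal/mol: the two values count as about the same. Then, going from B3LYP-D3(BJ)/def2-SVP to ωB97X-D/def2-SVP//B3LYP-D3(BJ)/def2-SVP, in electronic energy in the gas phase, raises the barrier, counted from the separated molecules, by 4.2 kcal/mol.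

Last comes the medium, four continuum settings in turn. At B3LYP-D3(BJ)/def2-SVP, in electronic energy, a conductor-like polarizable continuum model of acetonitrile in place of the gas phase raises the barrier, counted from the separated molecules, by 2.2 kcal/mol. Next, at B3LYP-D3(BJ)/def2-SVP, in electronic energy, the SMD (solvation model based on density) continuum model of acetonitrile in place of the gas phase moves the barrier, counted from the separated molecules, by 0.7 kcal/mol: the two values count as about the same. Then, at B3LYP-D3(BJ)/def2-SVP, in electronic energy, a conductor-like polarizable continuum model of toluene in place of the gas phase raises the barrier, counted from the separated molecules, by 1.3 kcal/mol. Finally, at B3LYP-D3(BJ)/def2-SVP, in electronic energy, the SMD (solvation model based on density) continuum model of toluene in place of the gas phase moves the barrier, counted from the separated molecules, by 0.3 kcal/mol: the two values count as about the same.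

Where does the step lead? The path ends with a reaction energy of -28.6 kcal/mol at ωB97M-V/def2-TZVP//B3LYP-D3(BJ)/def2-SVP in the gas phase, in electronic energy, between the minima at the two ends of the path. The geometry's own level has a reaction energy of -23.1 kcal/mol at B3LYP-D3(BJ)/def2-SVP in the gas phase, in electronic energy, between the minima at the two ends of the path.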